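`CN(C)[C:7](=[CH2:1])[O:9][CH2:4]/[CH:5]=[CH:8]/OC(F)(F)F`

How far along its path does the saddle point of this step lie, and where does that put it among the steps of its class?

Begin with the ring of atoms in which the bonds change: at the saddle point these are six atoms, C1, C7, O9, C4, C5 and C8, and the ring is a chair. Those labels come from this reaction: `CN(C)[C:7](=[CH2:1])[O:9][CH2:4]/[CH:5]=[CH:8]/OC(F)(F)F>>CN(C)[C:7]([CH2:1][C@H:8](OC(F)(F)F)[CH:5]=[CH2:4])=[O:9]`. The step drawn here, read from left to right, is a Claisen-type [3,3]-sigmatropic rearrangement of an allyl vinyl or allyl aryl ether, sulfide or amine.

Now trace the reactant atom by atom. It is an open chain. C1 is a methylene end, joined by a double bond to C7. C7 carries two further neighbours: the dimethylamino group, through its nitrogen, and O9. From O9 a single bond runs to C4, a second methylene carbon, and a single bond joins C4 to C5. C5 holds one hydrogen and is joined by a double bond to C8. C8 holds one hydrogen and the trifluoromethoxy group, attached through that group's own oxygen. The two ends of this stretch of six atoms are C1 and C8, and those are the two carbons that meet.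

One bond forms in this step: C1-C8, a new bond between the methylene end and the carbon that holds the trifluoromethoxy group. One bond breaks: O9-C4, which parts the oxygen from the methylene carbon. Four others change their order. C1-C7 drops to a single bond, and C5-C8 drops to a single bond. C7-O9 rises to a double bond, and C4-C5 rises to a double bond.

Now read the product the same way. C7 is the carbonyl carbon of a dimethylamide group, with O9 as its oxygen, and C1 is a methylene link between C7 and C8. C5 and C4 make up a vinyl group, with C4 as its methylene end. C8 is drawn as a stereocentre with a defined configuration, and its four neighbours are the hydrogen, the trifluoromethoxy group, the vinyl group and the methylene link. The dimethylamino nitrogen stays on C7, and the trifluoromethoxy group stays on C8.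

Energies are electronic, at B3LYP-D3(BJ)/def2-SVP in the gas phase, counted from the minimum at the reactant end of the path; how far a bond has come means the share made of its change in Wiberg bond order between the path's two ends. The barrier comes to 18.6 kcal/mol, the reaction energy to -31.6 kcal/mol. At the saddle point C1-C8 measures 2.35 Å (bond order 0.31) and O9-C4 measures 1.86 Å (bond order 0.48). The 2,117 steps of its class, computed alike, have a median of 44% for how far the two forming and breaking bonds have come at the saddle point, and eight of ten lie between 37% and 54%; here it is 40% on the mean: this step lies inside that span. Halved at the median of their reaction energies, -16.3 kcal/mol, these steps show a median of 41% at the saddle points of the more downhill half and of 46% in the other half: in this class the bonds have come less far at the saddle points of the more downhill steps; this step is of the more downhill half. Its class beside two others computed alike, in the order of their median reaction energies; each gives that median and the median of how far the bonds have come at the saddle points: a 1,3-dipolar cycloaddition of an azide to an alkyne, 145 steps: -66.6 kcal/mol, 22%; this step's class, 2,117 steps: -16.3 kcal/mol, 44%; a loss of carbon dioxide from a 1,3,4-oxathiazol-2-one to a nitrile sulfide, 44 steps: +8.6 kcal/mol, 62%. In this step's class the bonds have come within 10 points of the class's median in eight of ten or more of the steps: so much to allow for on a next step of the class; less far the more downhill that next step is.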